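`FC(F)(F)[C:9]1=[C:2](Cl)[C:6](=[O:7])[C:8](=[O:1])[O:5]1`

The bonds that change: O5-C8 and C8-C6 break in `FC(F)(F)[C:9]1=[C:2](Cl)[C:6](=[O:7])[C:8](=[O:1])[O:5]1>>[O+:1]#[C-:8].FC(F)(F)[C:9](=[O:5])[C:2](Cl)=[C:6]=[O:7]`. C9 carries the trifluoromethyl group and C2 carries the chlorine. The ring as drawn has five members, and it opens. O5-C9 rises to a double bond. C2-C9 drops to a single bond. C6-C2 rises to a double bond. C8 leaves with O1, and C8-O1 ends as the triple bond of carbon monoxide. As drawn, from left to right, this step is a loss of carbon monoxide from a furan-2,3-dione to an alpha-oxoketene.

That settles the bonds, and I turn to the energy. The saddle point and the minima on both sides were optimised at B3LYP-D3(BJ)/def2-SVP. Every other level here is a single point on those geometries. Two questions are open. How high is the barrier at each level? How far does the number shift from one level to the next? I also want the reaction energy beside each barrier.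

The level is B3LYP-D3(BJ)/def2-SVP in the gas phase and the energies are given in electronic energy, unless something else is named; a barrier is counted from the reactant at its lowest located minimum. The calculation gives a barrier of 27.7 kcal/mol in electronic energy above the reactant at its lowest located minimum at B3LYP-D3(BJ)/def2-SVP in the gas phase. For the two sides I note a reaction energy in electronic energy between the separate, relaxed molecules of the two sides at B3LYP-D3(BJ)/def2-SVP in the gas phase that comes to 20.5 kcal/mol.

Now I work through the other levels, one change at a time. I start with the level that keeps the method and swaps the basis set. There the calculation has a barrier of 26.7 kcal/mol in electronic energy above the reactant at its lowest located minimum at B3LYP-D3(BJ)/6-31G(d)//B3LYP-D3(BJ)/def2-SVP in the gas phase. Beside it stands a reaction energy in electronic energy between the separate, relaxed molecules of the two sides at B3LYP-D3(BJ)/6-31G(d)//B3LYP-D3(BJ)/def2-SVP in the gas phase that comes to 20.0 kcal/mol. Going from B3LYP-D3(BJ)/def2-SVP to B3LYP-D3(BJ)/6-31G(d)//B3LYP-D3(BJ)/def2-SVP, in electronic energy in the gas phase, moves the barrier, counted from the reactant at its lowest located minimum, by 0.9 kcal/mol, which counts as about the same.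

Next I keep the basis set of the geometry's own level and swap the method. That brings a barrier of 32.9 kcal/mol in electronic energy above the reactant at its lowest located minimum at ωB97X-D/def2-SVP//B3LYP-D3(BJ)/def2-SVP in the gas phase. For the two sides I write down a reaction energy in electronic energy between the separate, relaxed molecules of the two sides at ωB97X-D/def2-SVP//B3LYP-D3(BJ)/def2-SVP in the gas phase that comes to 22.5 kcal/mol. Going from B3LYP-D3(BJ)/def2-SVP to ωB97X-D/def2-SVP//B3LYP-D3(BJ)/def2-SVP, in electronic energy in the gas phase, raises the barrier, counted from the reactant at its lowest located minimum, by 5.2 kcal/mol.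

Two levels remain, and they share a basis set. The calculation at the one yields a barrier of 31.9 kcal/mol in electronic energy above the reactant at its lowest located minimum at PBE0-D3(BJ)/def2-TZVP//B3LYP-D3(BJ)/def2-SVP in the gas phase. Its companion figure is a reaction energy in electronic energy between the separate, relaxed molecules of the two sides at PBE0-D3(BJ)/def2-TZVP//B3LYP-D3(BJ)/def2-SVP in the gas phase that comes to 23.2 kcal/mol. Going from B3LYP-D3(BJ)/def2-SVP to PBE0-D3(BJ)/def2-TZVP//B3LYP-D3(BJ)/def2-SVP, in electronic energy in the gas phase, raises the barrier, counted from the reactant at its lowest located minimum, by 4.3 kcal/mol.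

One level is left. Here I read a barrier of 27.5 kcal/mol in electronic energy above the reactant at its lowest located minimum at ωB97M-V/def2-TZVP//B3LYP-D3(BJ)/def2-SVP in the gas phase. With it comes a reaction energy in electronic energy between the separate, relaxed molecules of the two sides at ωB97M-V/def2-TZVP//B3LYP-D3(BJ)/def2-SVP in the gas phase that comes to 13.7 kcal/mol. Going from B3LYP-D3(BJ)/def2-SVP to ωB97M-V/def2-TZVP//B3LYP-D3(BJ)/def2-SVP, in electronic energy in the gas phase, moves the barrier, counted from the reactant at its lowest located minimum, by 0.2 kcal/mol, which counts as about the same.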